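Study notes, thio pair. Start with the drawing: `[CH2:8]=[CH:9][CH:5]=[O:6].CS/[CH:7]=[CH:1]/C>>CS[C@@H:7]1[O:6][CH:5]=[CH:9][CH2:8][C@H:1]1C`. The partner `[CH2:8]=[CH:9][CH:5]=[O:6]` ends in a methylene at C8 and in the carbonyl oxygen O6, with C9 and C5 between them. The other partner, `CS/[CH:7]=[CH:1]/C`, has a methyl group on C1 and a methylthio group on C7, and C1 and C7 share the double bond. Two bonds form: C8-C1 and O6-C7. That closes a ring of six atoms: C1, C7, O6, C5, C9 and C8. In the drawn product C9-C5 rises to a double bond, while C5-O6, C8-C9 and C1-C7 each drop to a single bond. The transition state is endo in both members, with the methyl group on C1 as the reference.

The one change: in the phenylthio member, `C/[CH:1]=[CH:7]/Sc1ccccc1`, a phenyl ring replaces the methyl group on sulfur. The group that varies stands on C7, an atom that gets a new bond to O6, and next to C1, which gets the other new bond.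

From these structures the forecaster reasoned that the barrier would hang chiefly on how strongly the sulfur group donates into the double bond. It reasoned that an alkyl sulfur would keep its lone pair available to that bond. It expected the phenyl ring to drain some of that donation and to leave the partner less nucleophilic. The forecaster also expected an attractive contact between the ring and the enal to offset part of the weaker donation. The forecaster expected the methylthio member to have the lower barrier and guessed a definite size for the gap.

Unless something else is named, barriers are counted from the separated molecules and given in electronic energy, in the gas phase, at ωB97M-V/def2-TZVP//B3LYP-D3(BJ)/def2-SVP. The blind forecast that the methylthio member would have the lower barrier holds: the barrier in electronic energy above the separated molecules at ωB97M-V/def2-TZVP//B3LYP-D3(BJ)/def2-SVP in the gas phase for the phenylthio member, 20.6 kcal/mol, is higher than that for the methylthio member, 18.7 kcal/mol. On the size of the gap, the blind forecast of 1.5 kcal/mol for the gap by which the methylthio member would lie below the other, both barriers taken in electronic energy above the separated molecules at ωB97M-V/def2-TZVP//B3LYP-D3(BJ)/def2-SVP in the gas phase, came out 0.4 kcal/mol too small, which counts as a hit. For the swap on C7 itself, the barrier in electronic energy above the separated molecules at ωB97M-V/def2-TZVP//B3LYP-D3(BJ)/def2-SVP in the gas phase of the phenylthio member lies 1.9 kcal/mol above that of the methylthio member.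

Now the transition states. Bond orders are Wiberg bond orders in the IAO basis and charges are IAO charges, at B3LYP-D3(BJ)/def2-SVP. The group that varies stands on C7. The bond to ask about is O6-C7, set against C8-C1. At the transition state of the methylthio member, C8-C1 is further along than O6-C7. And with the phenyl ring on sulfur, at the transition state of the phenylthio member, O6-C7 is less advanced than C8-C1. As for where the saddle point sits on the path, the transition state is early in both members. Set side by side, the two members are about the same in the mean share of their change in bond order that the two forming bonds have made, the charge on C8, the charge on O6, the charge on C1, the charge on C7 and the synchronicity, all at the transition state.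

The step ends in the ring `CS[C@@H]1OC=CC[C@H]1C` for the methylthio member and `C[C@@H]1CC=CO[C@H]1Sc1ccccc1` for the phenylthio member. The reaction energy in electronic energy between the separate, relaxed molecules of the two sides at ωB97M-V/def2-TZVP//B3LYP-D3(BJ)/def2-SVP in the gas phase for the methylthio member, -31.7 kcal/mol, and that for the phenylthio member, -30.9 kcal/mol, are about the same. For the last note, the barrier in electronic energy above the separated molecules at B3LYP-D3(BJ)/def2-SVP in the gas phase for the methylthio member, 10.6 kcal/mol, is lower than that for the phenylthio member, 11.8 kcal/mol.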